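`N#C[C:4]1=[C:2](Oc2ccccc2)[C@H:5]2O[C@@H:8]1[CH:9]=[CH:1]2`

How high is the barrier for this adduct to come apart, and does that number change with the way it is quoted?

Start with the drawing, before any energy. C4 carries the cyano group and C2 carries the phenoxy group, and these two carbons are joined by a double bond. C5 sits next to C2 and C8 sits next to C4; each of them carries one hydrogen, and the bridging oxygen links them. C1 and C9 form the other double bond of the bicycle, between C5 and C8.

Written out, the step is `N#C[C:4]1=[C:2](Oc2ccccc2)[C@H:5]2O[C@@H:8]1[CH:9]=[CH:1]2>>N#C[C:4]#[C:2]Oc1ccccc1.o1[cH:5][cH:1][cH:9][cH:8]1`.

The step drawn here, read from left to right, is a retro-Diels-Alder loss of an alkyne from a 7-oxanorbornadiene to a furan.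

Reading the two sides, C5-C2 and C8-C4 break. C4-C2 is drawn double on the left and triple on the right, while C5, C1, C9, C8 and the bridging oxygen end up as the furan ring.

Here is how a forecaster reasoned from the structures alone. The forecaster reasoned that two carbon-carbon sigma bonds would be traded for one additional alkyne pi bond, which would cost energy. The forecaster argued that release of the bicyclic framework and recovery of the furan would pay back part of that cost. The forecaster thought the cyano and phenoxy groups would stabilise the product alkyne and trim what remained. On electronic energy the step should still end somewhat uphill. The forecaster pictured both bonds stretching in concert through a six-electron saddle point. Cyano on one end and phenoxy on the other should make that point somewhat asynchronous and should lower it. A furan adduct should also fragment much more readily than a carbocyclic norbornadiene.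

Now to the calculation. Energies are given in electronic energy at ωB97M-V/def2-TZVP//B3LYP-D3(BJ)/def2-SVP in the gas phase, unless something else is named, and a barrier is counted from the reactant at its lowest located minimum. For the climb to the saddle point, the calculation finds a 45.6 kcal/mol barrier in electronic energy above the reactant at its lowest located minimum at ωB97M-V/def2-TZVP//B3LYP-D3(BJ)/def2-SVP in the gas phase.

The blind forecast of 27.0 kcal/mol for the barrier in electronic energy above the reactant at its lowest located minimum at ωB97M-V/def2-TZVP//B3LYP-D3(BJ)/def2-SVP in the gas phase came out 18.6 kcal/mol too low.

Your second question comes next, and the same geometries can be scored again. The barrier in electronic energy above the reactant at its lowest located minimum in the gas phase, always with the saddle point and the minima on both sides as optimised at B3LYP-D3(BJ)/def2-SVP, comes to 35.3 kcal/mol at B3LYP-D3(BJ)/def2-SVP, 41.3 kcal/mol at PBE0-D3(BJ)/def2-SVP, 40.8 kcal/mol at PBE0-D3(BJ)/def2-TZVP and 45.6 kcal/mol at ωB97M-V/def2-TZVP. Start from the level of the geometry itself: going from B3LYP-D3(BJ)/def2-SVP to PBE0-D3(BJ)/def2-SVP//B3LYP-D3(BJ)/def2-SVP, in electronic energy in the gas phase, raises the barrier, counted from the reactant at its lowest located minimum, by 6.0 kcal/mol. A second comparison starts from the same place: going from B3LYP-D3(BJ)/def2-SVP to PBE0-D3(BJ)/def2-TZVP//B3LYP-D3(BJ)/def2-SVP, in electronic energy in the gas phase, raises the barrier, counted from the reactant at its lowest located minimum, by 5.5 kcal/mol.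

The surrounding medium is the last thing to vary for the barrier. One solvent first: going from the gas phase to a conductor-like polarizable continuum model of acetonitrile at B3LYP-D3(BJ)/def2-SVP, in electronic energy, moves the barrier, counted from the reactant at its lowest located minimum, by 0.2 kcal/mol, which counts as about the same. Its second model gives this: going from the gas phase to the SMD (solvation model based on density) continuum model of acetonitrile at B3LYP-D3(BJ)/def2-SVP, in electronic energy, moves the barrier, counted from the reactant at its lowest located minimum, by 0.6 kcal/mol, which counts as about the same. The other solvent comes in the same two forms: going from the gas phase to a conductor-like polarizable continuum model of toluene at B3LYP-D3(BJ)/def2-SVP, in electronic energy, moves the barrier, counted from the reactant at its lowest located minimum, by 0.2 kcal/mol, which counts as about the same. Its companion model completes the set: going from the gas phase to the SMD (solvation model based on density) continuum model of toluene at B3LYP-D3(BJ)/def2-SVP, in electronic energy, moves the barrier, counted from the reactant at its lowest located minimum, by 0.3 kcal/mol, which counts as about the same.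

That leaves the place where the step leads. The path closes on a reaction energy of 20.9 kcal/mol in electronic energy between the minima at the two ends of the path at ωB97M-V/def2-TZVP//B3LYP-D3(BJ)/def2-SVP in the gas phase. Its end points also give a reaction energy of 13.8 kcal/mol in electronic energy between the minima at the two ends of the path at B3LYP-D3(BJ)/def2-SVP in the gas phase. The two sides come to a reaction energy of 26.2 kcal/mol in electronic energy between the separate, relaxed molecules of the two sides at ωB97M-V/def2-TZVP//B3LYP-D3(BJ)/def2-SVP in the gas phase.

The blind forecast of 8.0 kcal/mol for the reaction energy in electronic energy between the separate, relaxed molecules of the two sides at ωB97M-V/def2-TZVP//B3LYP-D3(BJ)/def2-SVP in the gas phase came out 18.2 kcal/mol too low.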